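Start with the frontier orbitals of the two molecules in `C[C:2]#[CH:6].C[Si](C)(C)C[S:1][OH:3]>>C[Si](C)(C)C[S@:1]([C:2](C)=[CH2:6])=[O:3]`, where partner A is `[CH:6]#[C:2]C`, which bears C2 and C6, and partner B is `C[Si](C)(C)C[S:1][OH:3]`, which bears S1, O3 and H3. Partner A has the HOMO of partner A at -7.3 eV at B3LYP-D3(BJ)/def2-SVP and the LUMO of partner A at 1.3 eV at B3LYP-D3(BJ)/def2-SVP. Partner B has the HOMO of partner B at -6.0 eV at B3LYP-D3(BJ)/def2-SVP and the LUMO of partner B at -0.2 eV at B3LYP-D3(BJ)/def2-SVP. Which pairing of a filled orbital with an empty one is the closer? The gap from the HOMO of partner A to the LUMO of partner B at B3LYP-D3(BJ)/def2-SVP, 7.1 eV, and the gap from the HOMO of partner B to the LUMO of partner A at B3LYP-D3(BJ)/def2-SVP, 7.3 eV, are about the same.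

What has to change in the drawn structures? The step drawn here, read from left to right, is a syn addition of a sulfenic acid to an alkyne over five centres, giving the vinyl sulfoxide. In partner A, C2 carries the methyl group and C6 carries one hydrogen. In partner B, S1 carries the trimethylsilylmethyl group and O3, and O3 carries H3. Two bonds form, C2-S1 and C6-H3, and one breaks, O3-H3. Does all of this happen in one passage over one saddle point?

The path has a single stage. How long are the three bonds at the saddle point? The optimised structure has 1.44 Å for C6-H3 and 2.40 Å for C2-S1 and 1.16 Å for O3-H3 at the transition state. The path starts with O3-H3 measuring 0.98 Å at the reactant end of the path, and it ends with C6-H3 measuring 1.09 Å at the product end of the path and C2-S1 measuring 1.83 Å.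

How far has each bond come? The charges are IAO charges and the bond orders are of Wiberg's kind, in the IAO basis, at B3LYP-D3(BJ)/def2-SVP. C2-S1 stands at 43% of its change in bond order at the transition state, and C6-H3 stands at 38% of its change in bond order. In the bond that breaks, O3-H3 stands at 39% of its change in bond order. On average the three forming and breaking bonds stand at 40% of their change in bond order, and the saddle point is early. What of the hydrogen on its way between the two heavy atoms? Along the path O3-H3 and C6-H3 change together, and O3-H3 and C6-H3 are about equally far along at the transition state.

What happens to the charge on the atoms that take up the new bonds? S1 carries 0.32 e on S1 at the reactant end of the path and then 0.59 e on S1 at the transition state. C6 carries -0.26 e on C6 at the reactant end of the path and then -0.36 e on C6 at the transition state.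

What does it cost to bend each partner into shape? Energies enter here, and unless the sentence names something else, read every energy as electronic energy at ωB97M-V/def2-TZVP on geometries from B3LYP-D3(BJ)/def2-SVP in the gas phase and every barrier as measured from the complex of the two partners. The electronic distortion energy of partner A at B3LYP-D3(BJ)/def2-SVP in the gas phase, 18.7 kcal/mol, and that of partner B, 19.1 kcal/mol, are about the same. Against this cost stands an electronic interaction energy of -31.3 kcal/mol between the two distorted partners at the transition state at B3LYP-D3(BJ)/def2-SVP in the gas phase.

How high is the step, and where does it end? The calculation gives a barrier of 19.7 kcal/mol above the complex of the two partners, in electronic energy at ωB97M-V/def2-TZVP//B3LYP-D3(BJ)/def2-SVP in the gas phase. The step ends with a reaction energy that comes to -24.2 kcal/mol between the minima at the two ends of the path, in electronic energy at ωB97M-V/def2-TZVP//B3LYP-D3(BJ)/def2-SVP in the gas phase.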